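Let us start from the ring of five reacting atoms at the saddle point of this step: `C[C:1]#[N+:7][O-:5].FC(F)[C:8](C1CC1)=[O:4]>>C[C:1]1=[N:7][O:5][C@:8](C(F)F)(C2CC2)[O:4]1`. On the left, C1, N7 and O5 form a chain, with a positive charge on N7 and a negative charge on O5, and a methyl group stands on C1. In the partner, C8 and O4 are the carbonyl group, and C8 carries a difluoromethyl group and a cyclopropyl ring. Two bonds form: C1-O4 and O5-C8. O4-C8 drops to a single bond, while C1-N7 is drawn triple on the left and double on the right.

As drawn, from left to right, this step is a 1,3-dipolar cycloaddition of a nitrile oxide to a carbonyl group.

We take the saddle point and the minima on both sides from an optimisation at B3LYP-D3(BJ)/def2-SVP. Every other level on our board is a single point on those structures. Three questions stand open. How high is the barrier at each level? How large is the reaction energy? How far does each level stand from the optimisation's own?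

Unless something else is named, barriers are counted from the separated molecules and given in electronic energy, in the gas phase, at B3LYP-D3(BJ)/def2-SVP. For the optimisation's own level, the calculation arrives at an 8.2 kcal/mol barrier at B3LYP-D3(BJ)/def2-SVP in the gas phase, in electronic energy, above the separated molecules. For the whole step it has a reaction energy of -33.5 kcal/mol at B3LYP-D3(BJ)/def2-SVP in the gas phase, in electronic energy, between the separate, relaxed molecules of the two sides.

Now we write up the level whose name differs from that one in the basis set alone. What does it make of the saddle point? The computed answer is an 11.3 kcal/mol barrier at B3LYP-D3(BJ)/def2-TZVP//B3LYP-D3(BJ)/def2-SVP in the gas phase, in electronic energy, above the separated molecules. The whole step comes with a reaction energy of -28.4 kcal/mol at B3LYP-D3(BJ)/def2-TZVP//B3LYP-D3(BJ)/def2-SVP in the gas phase, in electronic energy, between the separate, relaxed molecules of the two sides. Set against B3LYP-D3(BJ)/def2-SVP, B3LYP-D3(BJ)/def2-TZVP//B3LYP-D3(BJ)/def2-SVP raises the barrier, counted from the separated molecules, by 3.1 kcal/mol; both barriers are in electronic energy in the gas phase.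

Next on the board is another level, and we ask the same two things of it. Here the step carries a 13.0 kcal/mol barrier at B3LYP/6-31G(d)//B3LYP-D3(BJ)/def2-SVP in the gas phase, in electronic energy, above the separated molecules. Between its two ends the calculation finds a reaction energy of -30.9 kcal/mol at B3LYP/6-31G(d)//B3LYP-D3(BJ)/def2-SVP in the gas phase, in electronic energy, between the separate, relaxed molecules of the two sides. Set against B3LYP-D3(BJ)/def2-SVP, B3LYP/6-31G(d)//B3LYP-D3(BJ)/def2-SVP raises the barrier, counted from the separated molecules, by 4.8 kcal/mol; both barriers are in electronic energy in the gas phase.

We turn to a level with another functional. The saddle point now stands at an 11.0 kcal/mol barrier at PBE0-D3(BJ)/def2-TZVP//B3LYP-D3(BJ)/def2-SVP in the gas phase, in electronic energy, above the separated molecules. For the step as a whole we write down a reaction energy of -36.2 kcal/mol at PBE0-D3(BJ)/def2-TZVP//B3LYP-D3(BJ)/def2-SVP in the gas phase, in electronic energy, between the separate, relaxed molecules of the two sides. Set against B3LYP-D3(BJ)/def2-SVP, PBE0-D3(BJ)/def2-TZVP//B3LYP-D3(BJ)/def2-SVP raises the barrier, counted from the separated molecules, by 2.8 kcal/mol; both barriers are in electronic energy in the gas phase.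

One name remains on our list. What stands against the same structures there? We have a 14.5 kcal/mol barrier at ωB97X-D/def2-TZVP//B3LYP-D3(BJ)/def2-SVP in the gas phase, in electronic energy, above the separated molecules. The two sides of the step are separated by a reaction energy of -34.0 kcal/mol at ωB97X-D/def2-TZVP//B3LYP-D3(BJ)/def2-SVP in the gas phase, in electronic energy, between the separate, relaxed molecules of the two sides. Set against B3LYP-D3(BJ)/def2-SVP, ωB97X-D/def2-TZVP//B3LYP-D3(BJ)/def2-SVP raises the barrier, counted from the separated molecules, by 6.3 kcal/mol; both barriers are in electronic energy in the gas phase.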